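At the reactant end of the path the bonds are those of the two molecules as drawn, and the reaction reads `CC(C)(C)[CH:2]=[N+:1]=[N-:6].C[C:3]#[C:7]C(F)F>>CC(C)(C)[C@@H:2]1[N:1]=[N:6][C:7](C(F)F)=[C:3]1C`. The step drawn here, read from left to right, is a 1,3-dipolar cycloaddition of a diazo compound to an alkyne.

The diazo compound `CC(C)(C)[CH:2]=[N+:1]=[N-:6]` carries a tert-butyl group and a hydrogen on C2. C2 is doubly bonded to N1, the nitrogen with the formal positive charge, and N6 at the far end bears the formal negative charge. The alkyne `C[C:3]#[C:7]C(F)F` has its triple bond between C3 and C7; C3 bears a methyl group and C7 a difluoromethyl group. The product as drawn, `CC(C)(C)[C@@H:2]1[N:1]=[N:6][C:7](C(F)F)=[C:3]1C`, holds a ring of five atoms: C2, N1, N6, C7 and C3.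

Reading the two sides against each other, two bonds form, C2-C3 and N6-C7. The drawing joins C2 to the carbon with the methyl group and N6 to the carbon with the difluoromethyl group. C2-N1 drops to a single bond. C3-C7 is drawn triple on the left and double on the right. The formal charges on N1 and N6 are gone on the right, and C2 now carries four different substituents: hydrogen, the tert-butyl group, N1 and C3.

What the drawing leaves open is the energy of the step and the place of its transition state on the path. Unless the sentence names something else, read every energy as electronic energy at B3LYP-D3(BJ)/def2-SVP in the gas phase and every barrier as measured from the complex of the two partners. The bond orders are of Wiberg's kind, in the IAO basis.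

How high is the barrier of the step? The calculation finds a barrier of 18.6 kcal/mol above the complex of the two partners, in electronic energy at B3LYP-D3(BJ)/def2-SVP in the gas phase. Beside it stands a barrier of 19.0 kcal/mol above the complex of the two partners, in electronic energy at ωB97M-V/def2-TZVP//B3LYP-D3(BJ)/def2-SVP in the gas phase.

Where does the transition state lie on the stretch of the path in which the bonds change? 34% of the stretch of the path in which the bonds change lies before the transition state. Is that transition state early or late? Early or late is judged here by the bond orders: on average the two forming bonds have come 26% of their way at the transition state (early under 40%, late over 60%), which makes it early; the place on the way, in per cent of the stretch, is a second measure. The path has a single stage.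

The bonds to watch along the stretch are C2-C3 and N6-C7. 51% into the stretch of the path in which the bonds change, the electronic energy at B3LYP-D3(BJ)/def2-SVP in the gas phase stands at 14.2 kcal/mol above the complex of the two partners; C2-C3 is 2.09 Å long (bond order 0.55), N6-C7 is 2.10 Å long (0.46). C3 and C7 are the two carbons of the drawn triple bond, and each is the partner of one new bond. 99% into that stretch the energy stands at -32.7 kcal/mol; C2-C3 is 1.58 Å long (bond order 0.98), N6-C7 is 1.51 Å long (1.02). The point at 99% of that stretch is not the path's end: its energy stands 17.4 kcal/mol above the minimum at the product end of the path. For the step as a whole the calculation has a reaction energy that comes to -50.1 kcal/mol between the minima at the two ends of the path, in electronic energy at B3LYP-D3(BJ)/def2-SVP in the gas phase.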